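`CC(=O)[C:3]#[N+:9][O-:2].CO[C:8](C)=[CH2:4]`

Two new bonds have to be made here, C3-C4 and O2-C8, and nothing is cut outright. The two starting materials are `CC(=O)[C:3]#[N+:9][O-:2]` and `CO[C:8](C)=[CH2:4]`, and the product is `CO[C@:8]1(C)[O:2][N:9]=[C:3](C(C)=O)[CH2:4]1`.

Reading the structures: in the nitrile oxide, C3 carries the acetyl group and is triply bonded to N9, which holds a formal positive charge and is attached to O2, which holds the negative one. In the enol ether, C4 is the plain methylene end of the double bond, while C8 carries both the methyl and the methoxy group. In the product the atoms C3, C4, C8, O2 and N9 make up a five-membered ring. C8 has become a carbon with four different neighbours, bonded to two oxygens. Within the ring, C3-N9 drops to a double bond and C4-C8 drops to a single bond.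

The reacting atoms at the transition state form a ring of five. That leaves the practical questions open. How high is the barrier? Where on the path does the top sit? And do the carbon-carbon bond and the carbon-oxygen bond close in one go or one after the other?

Two conventions are needed for what comes next. For the energies, energies are given in electronic energy at B3LYP-D3(BJ)/def2-SVP in the gas phase, unless something else is named, and a barrier is counted from the complex of the two partners. For the bonds, by bond order is meant the Wiberg bond order in the IAO basis.

Now walk the path from the reactant end. The thing to look at near the start of the stretch is how the two pairs of atoms that must join stand to each other, the acetyl-bearing carbon against the methylene end, and the oxygen against the substituted carbon. In the calculation, 2% into the stretch of the path in which the bonds change, the electronic energy at B3LYP-D3(BJ)/def2-SVP in the gas phase stands at 6.4 kcal/mol above the complex of the two partners; C3-C4 is 2.52 Å long (bond order 0.08), O2-C8 is 3.20 Å long (0.03).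

Where does the top of the hill come? On this path the transition state comes at 17% of the stretch of the path in which the bonds change. The climb to it comes out as a barrier of 8.4 kcal/mol in electronic energy above the complex of the two partners at B3LYP-D3(BJ)/def2-SVP in the gas phase. A single-point energy on the same geometry gives a barrier of 12.1 kcal/mol in electronic energy above the complex of the two partners at ωB97M-V/def2-TZVP//B3LYP-D3(BJ)/def2-SVP in the gas phase.

Next is the question of sequence, which for a ring closure of this kind tells a chemist which end of the alkene is engaged at what point. The computed bond orders settle it: along the path O2-C8 lags behind C3-C4. As for whether anything interrupts the journey, the path has a single stage.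

What remains is the product end. Here the place to look is the ring itself: the carbon-carbon link between the former nitrile oxide carbon and the methylene group, and the link from the oxygen to the carbon that bears methyl and methoxy. Close to the end of the stretch, 97% into the stretch of the path in which the bonds change, the electronic energy at B3LYP-D3(BJ)/def2-SVP in the gas phase stands at 39.9 kcal/mol below the complex of the two partners; C3-C4 is 1.50 Å long (bond order 0.99), O2-C8 is 1.64 Å long (0.75).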